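The bonds to make and break stand in `N#C[C:9]1=[C:5](c2ccco2)[C@H:4]2O[C@@H:1]1[CH:2]=[CH:3]2>>N#C[C:9]#[C:5]c1ccco1.o1[cH:4][cH:3][cH:2][cH:1]1`: C4-C5 and C1-C9 break, and no two atoms that start apart end up bonded. The step drawn here, read from left to right, is a retro-Diels-Alder loss of an alkyne from a 7-oxanorbornadiene to a furan. The starting material is a bicyclic frame with two bridgehead carbons, C1 and C4, each carrying one hydrogen and joined to each other through a bridging oxygen. Two carbon bridges also link them: C2 and C3 on one side, joined by a double bond, and C9 and C5 on the other, joined by a double bond as well. C9 carries the cyano group and is bonded to C1. C5 carries a furan ring, attached through the ring carbon next to that ring's oxygen, and is bonded to C4. The product side has two separate molecules. One is the alkyne, with the cyano group on C9 and the furan ring on C5, and in it C9-C5 rises to a triple bond. The other is the parent furan, a five-membered ring of four carbons and one oxygen. In that ring, C4-C3 rises to a double bond, C2-C1 rises to a double bond, and C3-C2 drops to a single bond. A reaction energy is the difference between the separate, relaxed molecules of the two sides; one set of geometries, optimised at B3LYP-D3(BJ)/def2-SVP, serves both levels; the energies are electronic, in the gas phase. For this step the calculation gives a reaction energy of 8.6 kcal/mol at B3LYP/def2-SVP and of 17.2 kcal/mol at B3LYP-D3(BJ)/def2-SVP; that is a shift of +8.6 kcal/mol. Among the 242 steps counted for this class, the same change of level shifts the reaction energy by +7.0 kcal/mol in the median, by +5.5 kcal/mol to +10.2 kcal/mol in eight of ten; among those counted, this step lies inside that span. Given a further step of the class, the estimate of the reaction energy at B3LYP-D3(BJ)/def2-SVP is the value at B3LYP/def2-SVP plus 7.0 kcal/mol, usually to within 3.2 kcal/mol (how far the span above reaches from its median); what the margin covers is the shift's spread among the counted steps, not the error of either level. Worked on this step, 8.6 kcal/mol plus 7.0 kcal/mol makes 15.6 kcal/mol; the value computed at B3LYP-D3(BJ)/def2-SVP is 17.2 kcal/mol, 1.6 kcal/mol away, inside the margin.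

How often such an estimate holds was counted on some computed cases of the class; for further cases it may hold less often.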